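`[H]/N=[C:5](\[C:8](C)=[NH+:2]/[CH2-:6])[CH2:9]C`

The bonds to keep an eye on, C6-C9 and C9-C5, sit in `[H]/N=[C:5](\[C:8](C)=[NH+:2]/[CH2-:6])[CH2:9]C>>C[C:8](=[C:5]=N)[NH:2][CH2:6][CH2:9]C`. The bonds that change in this step: a carbon-carbon bond forms, a carbon-carbon bond breaks, a carbon-carbon single bond becomes a double bond and a carbon-nitrogen double bond becomes a single bond; the members of its class, steps that start from one molecule, drawn from a public data set and recomputed here, share this pattern. For the class it counts which bonds change and which of them share an atom, nothing else in the molecule; no member has more than 9 non-hydrogen atoms.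

The reactant is a single open chain, no ring anywhere. C5 is an imine carbon: it carries the imine nitrogen with its hydrogen, the ethyl group through C9, and C8. C8 carries a methyl group and is double-bonded to N2. N2 bears the formal plus charge, one hydrogen and C6. C6 is a methylene end with the formal minus charge, so the two charges sit on neighbouring atoms. C9 is the methylene carbon of the ethyl group, and the methyl group goes wherever C9 goes. C9-C5 breaks and C6-C9 forms, which carries the whole ethyl group from C5 across to C6, the far end of the chain C5, C8, N2, C6. C8-C5 rises to a double bond. The product is a neutral ketenimine: C5 now has two neighbours, C8 and the imine nitrogen, with a double bond to each; C8 is joined to N2 by a single bond; and N2 bears a new propyl chain built from C6, C9 and the methyl carbon.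

Geometries from B3LYP-D3(BJ)/def2-SVP; on them electronic energies in the gas phase, barriers from the minimum at the reactant end of the path. This step's barrier reads 53.6 kcal/mol at B3LYP/def2-SVP and 53.2 kcal/mol at B3LYP-D3(BJ)/def2-SVP, a move by -0.4 kcal/mol. The class's own record, 38 steps computed alike: a median move of -1.3 kcal/mol, eight of ten from -2.1 kcal/mol to -0.4 kcal/mol: this step lies at the upper edge of that span. The barrier at B3LYP-D3(BJ)/def2-SVP of a next step computed alike is estimated by its barrier at B3LYP/def2-SVP with the class's median added, give or take 0.9 kcal/mol: it held in eight of ten or more of these steps. This step's own barriers, 53.6 kcal/mol at B3LYP/def2-SVP and 53.2 kcal/mol at B3LYP-D3(BJ)/def2-SVP, differ by 0.4 kcal/mol; with the median added the sum reads 52.3 kcal/mol and misses by 0.9 kcal/mol: within the allowance; for this one step adding the median widens the miss. This step is itself among the 38 steps counted.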